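`C[C:1]1(C)[CH:6]=[CH:7][CH:5]=[C:2](CC#N)[S:3]1`

Start with the ring as drawn. It has six atoms, and the sulfur S3 sits between C1 and C2. C1 is the saturated ring carbon and carries two methyl groups. C2 carries a cyanomethyl group. The drawn reaction is `C[C:1]1(C)[CH:6]=[CH:7][CH:5]=[C:2](CC#N)[S:3]1>>C[C:1](C)=[CH:6]/[CH:7]=[CH:5]\[C:2](CC#N)=[S:3]`.

As drawn, from left to right, this step is a six-electron ring opening of a 2H-thiopyran, in which the bond from sulfur to the saturated ring carbon breaks, to an open-chain thiocarbonyl compound with a cis middle double bond.

Reading the two sides against each other, S3-C1 breaks. S3-C2 rises to a double bond, C1-C6 rises to a double bond and C7-C5 rises to a double bond. C6-C7 drops to a single bond and C5-C2 drops to a single bond.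

From the structures one would expect the open chain to lie above the ring. The forecaster reasoned that a weak carbon-sulfur double bond would be a poor trade for what the ring gives up. It thought the two methyl groups on C1 would weaken the breaking bond and stabilize the new alkene. The cyano group was thought to act mostly inductively from one carbon away. The forecaster concluded that the barrier would sit clearly above the reaction energy.

So how high is the climb? What follows is electronic energy at ωB97M-V/def2-TZVP on geometries from B3LYP-D3(BJ)/def2-SVP in the gas phase, with each barrier counted from the reactant at its lowest located minimum, wherever nothing else is named. In the calculation the ring opening faces a barrier of 32.0 kcal/mol at ωB97M-V/def2-TZVP//B3LYP-D3(BJ)/def2-SVP in the gas phase, in electronic energy, above the reactant at its lowest located minimum. The blind forecast of 32.0 kcal/mol for the barrier in electronic energy above the reactant at its lowest located minimum at ωB97M-V/def2-TZVP//B3LYP-D3(BJ)/def2-SVP in the gas phase turned out exactly right, which counts as a hit.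

The same saddle point can be quoted in other kinds of energy. Zero-point energy is the energy of vibration that a molecule keeps even at absolute zero. With that term in, the calculation has a barrier of 30.5 kcal/mol at ωB97M-V/def2-TZVP//B3LYP-D3(BJ)/def2-SVP in the gas phase, in electronic energy with zero-point energy, above the reactant at its lowest located minimum. Enthalpy gives a barrier of 30.6 kcal/mol at ωB97M-V/def2-TZVP//B3LYP-D3(BJ)/def2-SVP in the gas phase, in enthalpy, above the reactant at its lowest located minimum. Free energy comes next, with a barrier of 29.8 kcal/mol at ωB97M-V/def2-TZVP//B3LYP-D3(BJ)/def2-SVP in the gas phase, in free energy (harmonic, 1 atm), above the reactant at its lowest located minimum. A different treatment of the low modes gives a barrier of 30.1 kcal/mol at ωB97M-V/def2-TZVP//B3LYP-D3(BJ)/def2-SVP in the gas phase, in free energy (low modes after Grimme, 1 atm), above the reactant at its lowest located minimum.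

Now keep the structures and change the method. Level after level on the same structures (the saddle point and the minima on both sides, from B3LYP-D3(BJ)/def2-SVP), the barrier in electronic energy above the reactant at its lowest located minimum in the gas phase reads 23.7 kcal/mol at B3LYP-D3(BJ)/def2-SVP, 22.9 kcal/mol at B3LYP-D3(BJ)/6-31G(d), 30.8 kcal/mol at M06-2X/def2-TZVP, 29.8 kcal/mol at ωB97X-D/def2-SVP and 32.0 kcal/mol at ωB97M-V/def2-TZVP.

Solvent comes last. At B3LYP-D3(BJ)/def2-SVP, in electronic energy, a conductor-like polarizable continuum model of acetonitrile in place of the gas phase moves the barrier, counted from the reactant at its lowest located minimum, by 0.5 kcal/mol: the two values count as about the same.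

The step ends at the open chain. The path shows a 24.4 kcal/mol reaction energy at ωB97M-V/def2-TZVP//B3LYP-D3(BJ)/def2-SVP in the gas phase, in electronic energy, between the minima at the two ends of the path. The step has a 21.3 kcal/mol reaction energy at ωB97M-V/def2-TZVP//B3LYP-D3(BJ)/def2-SVP in the gas phase, in electronic energy, between the reactant and the product, each at its lowest located minimum. The blind forecast of 9.0 kcal/mol for the reaction energy in electronic energy between the reactant and the product, each at its lowest located minimum at ωB97M-V/def2-TZVP//B3LYP-D3(BJ)/def2-SVP in the gas phase turned out 12.3 kcal/mol too low.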